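In `COC/[CH:3]=[CH:8]\[CH:7]=[CH:2]/[CH:4]=[C:1]=O>>COC[C@H:3]1[CH:8]=[CH:7][CH:2]=[CH:4][C:1]1=O`, C1-C3 is the bond to be made, and no bond is to be broken.

As drawn, from left to right, this step is a six-electron ring closure of a dienylketene to a cyclohexa-2,4-dienone.

What does the reactant look like? It is an open chain of six carbons, running C3, C8, C7, C2, C4, C1. At one end stands the ketene unit: C1 carries a double bond to C4 and a double bond to oxygen. At the other end, C3 bears a methoxymethyl group and one hydrogen. C3 and C8 are joined by a double bond, and C7 and C2 by another; both are drawn cis.

Which other bonds change? C1-C4, C8-C3 and C2-C7 each drops to a single bond. C4-C2 and C7-C8 each rises to a double bond.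

What is new in the product? C1-C3 closes a six-membered carbon ring. C1 is now a ring ketone carbon, and C3 is a tetrahedral stereocentre bearing the methoxymethyl group and its hydrogen.

The geometries come from B3LYP-D3(BJ)/def2-SVP; the barriers, electronic energies in the gas phase, count from the reactant at its lowest located minimum. Between B3LYP-D3(BJ)/def2-SVP and B3LYP-D3(BJ)/def2-TZVP this step's barrier moves by +1.6 kcal/mol: from 13.7 kcal/mol to 15.3 kcal/mol. That move has a median of +1.3 kcal/mol in its class (115 steps computed alike) and runs from +0.9 kcal/mol to +1.8 kcal/mol in eight of ten: this step lies inside that span. For a next step of this class computed alike, add the class's median to its barrier at B3LYP-D3(BJ)/def2-SVP and allow 0.5 kcal/mol either way for the barrier at B3LYP-D3(BJ)/def2-TZVP: the sum lay that near in eight of ten or more of the steps counted. This step's own barriers, 13.7 kcal/mol at B3LYP-D3(BJ)/def2-SVP and 15.3 kcal/mol at B3LYP-D3(BJ)/def2-TZVP, differ by 1.6 kcal/mol; the sum with the median, 15.0 kcal/mol, is 0.3 kcal/mol off, within the allowance. This step belongs to the 115 steps counted.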